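I read the drawing: `CC1(C)[C@@H]2CC[C@@]1(C)/C(=N/CC[OH:3])C2.Cn1cc[n+:9]([C:1](C)=O)c1.C[C:2](=O)[O-:5]>>CC1(C)[C@@H]2CC[C@@]1(C)/C(=N/CC[O:3][C:1](C)=O)C2.C[C:2](=O)[OH:5].Cn1cc[n:9]c1`. O3 is the hydroxyl oxygen of the substrate, and it carries H3. Its chain runs over two carbons to the nitrogen of a carbon-nitrogen double bond. C1 is the acetyl carbon of the acetyl methylimidazolium. It bears a methyl group and a carbonyl oxygen. C1 sits on N9, the ring nitrogen with the formal positive charge. O5 belongs to the acetate and has the formal negative charge. It sits on C2, which bears a methyl group and a second oxygen.

The drawing shows an acyl transfer from an acyl imidazolium ion to an alcohol, with a carboxylate taking the proton.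

I commit to the bond changes. O3-C1 forms. H3-O5 forms. C1-N9 breaks. O3-H3 breaks.

What should one expect from this? The forecaster had the drawings, the bonds that change, the method and what was asked, but no number. The forecaster reasoned that the acyl imidazolium would be a very strong acylating agent. It reasoned that the leaving group would be a neutral heterocycle. The intrinsic cost of addition and expulsion should be small. The forecaster thought that the reaction would have to consume the strong attraction between acetate and the cation. The forecaster reasoned that the ion pair would be strongly stabilised in the gas phase, so the barrier should not vanish.

The proton came next in its reasoning. The forecaster reasoned that an alkoxide would be more basic than acetate in the gas phase, so the proton should not move far on its own. It reasoned that the hydroxyl group would become much more acidic with O3 bonding to C1. The forecaster pictured H3 in flight between O3 and O5. It expected H3 close to the centre and slightly past it towards acetate. It reasoned that positive charge would develop on O3.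

Now the calculation. The reactant has C1-N9 of length 1.44 Å at the reactant end of the path and an O3-H3 distance of 0.99 Å at the reactant end of the path. What does the saddle point look like? It shows lengths of 1.81 Å for O3-C1 and 1.22 Å for H3-O5 and 1.53 Å for C1-N9 and 1.19 Å for O3-H3 in the transition structure. The guess of 1.18 Å for H3-O5 ended up 0.04 Å too short. The forecast of 1.24 Å for O3-H3 lay 0.05 Å too long. The product side has O3-C1 at 1.36 Å at the path's end and an H3-O5 distance of 0.98 Å at the path's product end.

I turn to the bonding at the saddle point. On the scale, GFN2-xTB yielded the Wiberg bond orders. For the heavy atoms I see O3-C1 with a bond order of 0.45 at the transition state and C1-N9 with a bond order of 0.80. For the proton I see O3-H3 with a bond order of 0.42 and H3-O5 with a bond order of 0.41. In the acetate I note C2-O5 with a bond order of 1.34.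

Last question: how high? On energy, gas-phase electronic energy is meant, measured from the starting minimum; at the start of the path the molecules lie together as a single complex. Behind both energies and geometries stands a neural network potential named OrbMol v2. The potential was fitted to ωB97M-V/def2-TZVPD. Each electronic energy includes a correction from a small network taught on like steps at the potential's target DFT level. The computation shows a 10.1 kcal/mol barrier. The blind guess of 15.0 kcal/mol for the barrier proved 4.9 kcal/mol too high. For the overall step I get a reaction energy of -14.6 kcal/mol from one end of the path to the other, with the products still together as one complex. Just one starting conformer and arrangement of the partners was followed. The electronic energies hold no zero-point energy, and a hydrogen moves in this step. The path ends with the imidazole off the carbon, and a shallow adduct in between cannot be ruled out at the reference level.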